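`c1cc2c(cc1OC)nc([c:1](n2)[Cl:7])NCc1ccccc1.C[NH:4]C`

At the saddle point of this step, how far has N4 bonded to C1, and how far has C1 let go of Cl7? Note to self: read the drawing slowly before touching any number. Here it is: `c1cc2c(cc1OC)nc([c:1](n2)[Cl:7])NCc1ccccc1.C[NH:4]C>>n1c([c:1](nc2ccc(cc12)OC)[NH+:4](C)C)NCc1ccccc1.[Cl-:7]`. In kind, the step is an attack by a neutral amine on a chlorine-bearing heteroaryl carbon. Two bonds change: C1-N4 forms and C1-Cl7 breaks.

Now the surroundings. The core of the substrate is two fused six-membered rings, one with two ring nitrogens, the other with the methoxy group. C1 belongs to the ring with the nitrogens: one neighbour of C1 is a ring nitrogen, the other is the ring carbon with the benzylamino group. In the reactant, N4 carries two methyl groups and one hydrogen. In the product it keeps all three and has C1 as a fourth substituent, which gives it a formal positive charge. Chlorine appears on the right as a separate chloride anion.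

How long are the two bonds at the saddle point, and what are their orders? Take the breaking bond on its own to begin with. The calculation shows C1-Cl7 of length 1.74 Å at the start of the path. The next picture has C1-N4 of length 1.76 Å and C1-Cl7 at 1.98 Å in the transition state. Set beside those stands C1-N4 measuring 1.46 Å in the path's last minimum.

For how far each bond has changed, a note on terms: Wiberg bond orders and charges come from GFN2-xTB. The saddle point comes with a C1-N4 bond order of 0.54 in the transition structure and a C1-Cl7 bond order of 0.67.

Which partner gives electrons? Here, the dimethylamine has given up charge at the saddle point, and the substrate has taken up charge at the transition state.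

How high is the climb, and where does the step come out? For the energies: the measure is gas-phase free energy (298 K, 1 atm, Grimme's treatment of low modes), from the two partners' complex, save where noted. A neural network potential named OrbMol v2 gave the structures and energies. Computed for this step, there is a 30.2 kcal/mol barrier. As for where the step comes out, the computed figure is a -12.1 kcal/mol reaction energy from the first minimum to the last, where the products lie together as an ion pair. A single starting conformer lies behind the barrier. The potential approximates ωB97M-V with def2-TZVPD. The energy of the saddle point was lowered by three tenths of a kcal/mol, a shift fitted to DFT on related steps.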